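In `CN(C)C(=O)C[CH2:6][c:5]1[n:1][o:4][c:3](=O)[o:2]1>>CN(C)C(=O)C[CH2:6][N:1]=[C:5]=[O:2].O=[C:3]=[O:4]` the bond to be made is C6-N1, and the bonds to be broken are C6-C5, N1-O4 and C3-O2. The step drawn here, read from left to right, is a loss of carbon dioxide from a dioxazolone to an isocyanate (the Lossen type).

What is the reactant? The molecule `CN(C)C(=O)C[CH2:6][c:5]1[n:1][o:4][c:3](=O)[o:2]1` holds a five-membered ring that runs C5, N1, O4, C3, O2 and back to C5. C3 is a carbonyl carbon: beyond its two ring oxygens, O2 and O4, it carries a doubly bonded oxygen that has no label. N1 carries nothing outside the ring. C5 stands between N1 and O2 and carries the side chain. That chain starts at the methylene carbon C6, runs through a second methylene group and ends in a dimethylamide group, which takes no part in any bond change as drawn.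

What becomes of the side chain? C6 stays a methylene carbon with its chain in place, and its partner among the ring atoms changes from C5 to N1. C6-C5 breaks and C6-N1 forms in the same step.

What leaves the ring? N1-O4 breaks and C3-O2 breaks, which opens the ring in two places. The fragment of C3, O4 and the carbonyl oxygen is `O=[C:3]=[O:4]`, carbon dioxide: O4-C3 rises to a double bond.

What do the remaining atoms make? They make `CN(C)C(=O)C[CH2:6][N:1]=[C:5]=[O:2]`, where C5-O2 rises to a double bond. N1 now bears C6, and C5 now bears N1 and O2 alone.

Counted from the reactant at its lowest located minimum: electronic energies, gas phase, geometries from B3LYP-D3(BJ)/def2-SVP throughout. At B3LYP/def2-SVP this step's barrier is 39.3 kcal/mol, at B3LYP-D3(BJ)/def2-SVP 39.8 kcal/mol: a move by +0.5 kcal/mol. The 213 steps of its class computed alike show -0.3 kcal/mol in the median for that change, eight of ten between -0.6 kcal/mol and -0.2 kcal/mol: this step lies over the upper end of that span. A small median move, -0.3 kcal/mol: what counts on a next step of this class computed alike is the allowance, 0.3 kcal/mol around the barrier at B3LYP/def2-SVP with the median added: it held in eight of ten or more of these steps. For this step the sum is 39.0 kcal/mol and the barrier at B3LYP-D3(BJ)/def2-SVP 39.8 kcal/mol: 0.8 kcal/mol apart, outside the allowance; taken as it is, the barrier at B3LYP/def2-SVP misses that at B3LYP-D3(BJ)/def2-SVP by 0.5 kcal/mol; this step is one of the 213 steps counted.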